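`C1CC([C:8]([CH:1]=[C:2]=[O:9])=[O:3])C1.C[C:7](C(F)(F)F)=[O:6]`

In one reactant a cyclobutyl group sits on the ketone carbon C8, and in the other a methyl group and a trifluoromethyl group both sit on the carbonyl carbon C7: `C1CC([C:8]([CH:1]=[C:2]=[O:9])=[O:3])C1.C[C:7](C(F)(F)F)=[O:6]>>C[C@:7]1(C(F)(F)F)[O:3][C:8](C2CCC2)=[CH:1][C:2](=[O:9])[O:6]1`. The step drawn here, read from left to right, is a [4+2] cycloaddition of an alpha-oxoketene with a carbonyl compound to a 1,3-dioxin-4-one.

In `[O:9]=[C:2]=[CH:1][C:8](=[O:3])C1CCC1` the ketone oxygen O3 is double-bonded to C8. C8 is joined to C1, a carbon that carries one hydrogen, and C1 is double-bonded to C2, the middle carbon of the ketene unit, which is double-bonded in turn to O9. The stretch O3, C8, C1, C2 offers four atoms in a row, with an oxygen at one end and the ketene carbon at the other. `C[C:7](=[O:6])C(F)(F)F` is a ketone with no hydrogen on its carbonyl carbon: C7 bears the methyl group and the trifluoromethyl group and is double-bonded to O6. It offers two atoms, C7 and O6.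

Two bonds form: O3-C7 and C2-O6. C7-O6 drops to a single bond, O3-C8 drops to a single bond, C1-C2 drops to a single bond, and C8-C1 rises to a double bond. No bond breaks, and every atom of both molecules stays in the product, `C[C@@:7]1(C(F)(F)F)[O:6][C:2](=[O:9])[CH:1]=[C:8](C2CCC2)[O:3]1`. What is new in it is a six-membered ring of C7, O3, C8, C1, C2 and O6. C7 now bears two ring oxygens, O3 and O6, along with the methyl and trifluoromethyl groups, and it is a stereocentre, drawn as one configuration. C8 keeps the cyclobutyl group, C1 its hydrogen, and C2 keeps O9 as a carbonyl oxygen, drawn double-bonded on both sides of the arrow.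

Barriers from the complex of the two partners, in electronic energy, in the gas phase, on geometries optimised at B3LYP-D3(BJ)/def2-SVP. Counted from the separated molecules this step's barrier at M06-2X/def2-TZVP is 3.3 kcal/mol: the two first bind to a complex 6.4 kcal/mol below them, and it is from that complex that the climb to the saddle point starts; so the barriers here count from it. This step's barrier is 9.7 kcal/mol at M06-2X/def2-TZVP and 8.5 kcal/mol at ωB97M-V/def2-TZVP: it moves by -1.2 kcal/mol. Among the 248 steps of its class computed alike the median move is -1.1 kcal/mol; between -1.5 kcal/mol and -0.7 kcal/mol lie eight of ten: this step lies inside that span. The barrier at M06-2X/def2-TZVP with the class's median added came within 0.4 kcal/mol of the barrier at ωB97M-V/def2-TZVP in eight of ten or more of these steps: allow for as much on a next step of the class. For this step the sum is 8.6 kcal/mol and the barrier at ωB97M-V/def2-TZVP 8.5 kcal/mol: 0.1 kcal/mol apart, within the allowance; without the median added the miss is 1.2 kcal/mol; this step is one of the 248 steps counted.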